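`O=[C:8]([N:5]=[N+:6]=[N-:3])[C:2]1(c2ccccn2)CC1>>[N:3]#[N:6].O=[C:8]=[N:5][C:2]1(c2ccccn2)CC1`

`COC[C:2]1([C:8](=O)[N:5]=[N+:6]=[N-:3])CC1>>COC[C:2]1([N:5]=[C:8]=O)CC1.[N:6]#[N:3]`

Each of the two reactions drawn here, read from left to right, is a Curtius rearrangement.

The one change between the two structures is the group on C2: the 2-pyridyl member carries a pyridine ring there, joined through the ring carbon next to its nitrogen, and the methoxymethyl member carries a methylene carbon that leads on to an ether oxygen and a methyl group. Everything else is shared. Each starting molecule is an acyl azide built on a three-membered carbon ring. One ring carbon, C2, holds the varied group and also the carbonyl carbon C8, and C8 holds the oxygen and the azide chain N5, N6, N3. One bond forms and two break, in both members alike: C2-N5 forms, C2-C8 breaks and N5-N6 breaks. C8-N5 rises to a double bond, and N6-N3 rises to a triple bond. The varied group sits directly on C2, an atom that gains one bond and loses another. The products are dinitrogen, made of N3 and N6, and an isocyanate, with the unit of N5, C8 and oxygen now on C2 of the intact ring, still bearing the 2-pyridyl group or the methoxymethyl group.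

A gap is called only where it is larger than 1.0 kcal/mol; both media use one set of geometries, optimised in the gas phase; both members' barriers are counted from the reactant at its lowest located minimum; the barriers are given in electronic energy, all of them at B3LYP-D3(BJ)/def2-SVP.

In the gas phase one finds a barrier of 38.6 kcal/mol for the 2-pyridyl member and of 41.2 kcal/mol for the methoxymethyl member; the 2-pyridyl member's is the lower by 2.6 kcal/mol.

In a conductor-like polarizable continuum model of toluene the barrier is 37.3 kcal/mol for the 2-pyridyl member and 39.9 kcal/mol for the methoxymethyl member; the gap is 2.6 kcal/mol, and the lower barrier is the 2-pyridyl member's.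

Going from the gas phase to the conductor-like model of toluene, the barrier of the 2-pyridyl member moves by -1.3 kcal/mol, that of the methoxymethyl member by -1.3 kcal/mol: taken as the methoxymethyl member's barrier less the 2-pyridyl member's, the gap is +2.6 kcal/mol before the change and after, the same to the tenth.

Across 238 counted pairs of 183 reactions in this class, 0.8 kcal/mol is the median size of a barrier's move and 0.1 kcal/mol that of a gap's; eight of ten gaps move by 0.3 kcal/mol or less; of the 100 pairs whose gap is called in the gas phase, the order in the conductor-like model of toluene is the same in 91, the reverse in none and too close to call in 9; the class's count takes in this pair too.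

As for a further pair of this class, the estimate of the gap in the conductor-like model of toluene is the gap in the gas phase, to within 0.3 kcal/mol in eight cases of ten; a single barrier is another matter: its median move, 0.8 kcal/mol, is at least twice the gap's, 0.1 kcal/mol; these numbers leave aside how near the continuum model comes to the truth.

With 0.0 kcal/mol, the move of this pair's gap lies within the allowance of 0.3 kcal/mol; the pair's order holds: the 2-pyridyl member has the lower barrier in the gas phase and in the conductor-like model of toluene.

How often such an estimate holds was counted on some computed cases of the class; for further cases it may hold less often.

On the same geometries the more reliable ωB97M-V/def2-TZVP gives gas-phase barriers of 29.7 kcal/mol for the 2-pyridyl member and 32.3 kcal/mol for the methoxymethyl member.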